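The structures of this case carry a trimethylsilylmethyl group and a methyl group on the same alkene carbon, and a further methyl group on the nitrile carbon: `C[Si](C)(C)C/[C:4](=[CH:8]/[N-:6][N+:3]#[C:1]C)[CH3:5]>>C[Si](C)(C)C[C:4](/[CH:8]=[N:6]\[N:3]=[CH:1]\C)=[CH2:5]`. Reading the labels, C4 bears the trimethylsilylmethyl group, the methyl carbon C5 and the vinyl carbon C8. C8 is joined to N6, N6 to N3, and N3 to C1, which carries the other methyl group. In the reactant, N3 bears a formal positive charge and N6 a formal negative charge; the product carries neither.

As drawn, from left to right, this step is a [1,6] shift of hydrogen from a methyl group, cis to the dipole on the far carbon of the vinyl group, to the nitrile carbon of an N-vinyl nitrile imine, giving an azine. This shift is one of two rival steps of this nitrile imine, and this calculation does not show it to beat the other, ring closure to a 4H-pyrazole.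

The drawing names the bonds at stake. The H5-C5 bond breaks and the H5-C1 bond forms. C5-C4 rises to a double bond, C4-C8 drops to a single bond, C8-N6 rises to a double bond, and N3-C1 drops from a triple to a double bond. The trimethylsilylmethyl group stays on C4 on both sides of the arrow.

How high is the saddle point of this shift? Does that height remain one number when the kind of energy changes, or when the count starts elsewhere?

For the discussion that comes next, unless the sentence names something else, read every energy as electronic energy at ωB97M-V/def2-TZVP on geometries from B3LYP-D3(BJ)/def2-SVP in the gas phase and every barrier as measured from the reactant at its lowest located minimum. The calculation gives the shift a 24.9 kcal/mol barrier above the reactant at its lowest located minimum, in electronic energy at ωB97M-V/def2-TZVP//B3LYP-D3(BJ)/def2-SVP in the gas phase.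

What becomes of that figure once the vibrations of the molecule enter? The next entry is a 22.3 kcal/mol barrier above the reactant at its lowest located minimum, in electronic energy with zero-point energy at ωB97M-V/def2-TZVP//B3LYP-D3(BJ)/def2-SVP in the gas phase. Enthalpy then brings a 21.3 kcal/mol barrier above the reactant at its lowest located minimum, in enthalpy at ωB97M-V/def2-TZVP//B3LYP-D3(BJ)/def2-SVP in the gas phase.

The free energy of activation is the difference in free energy between the saddle point and the reactant. On that scale the shift has a 24.7 kcal/mol barrier above the reactant at its lowest located minimum, in free energy (harmonic, 1 atm) at ωB97M-V/def2-TZVP//B3LYP-D3(BJ)/def2-SVP in the gas phase. The barrier, counted from the reactant at its lowest located minimum, moves by 0.2 kcal/mol when free energy (harmonic, 1 atm) takes the place of electronic energy at B3LYP-D3(BJ)/def2-SVP in the gas phase: the two values count as about the same.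

A change in the treatment of the low modes yields a 23.9 kcal/mol barrier above the reactant at its lowest located minimum, in free energy (low modes after Grimme, 1 atm) at ωB97M-V/def2-TZVP//B3LYP-D3(BJ)/def2-SVP in the gas phase. The standard state comes next, with a 24.7 kcal/mol barrier above the reactant at its lowest located minimum, in free energy (harmonic, 1 M) at ωB97M-V/def2-TZVP//B3LYP-D3(BJ)/def2-SVP in the gas phase and a 23.9 kcal/mol barrier above the reactant at its lowest located minimum, in free energy (low modes after Grimme, 1 M) at ωB97M-V/def2-TZVP//B3LYP-D3(BJ)/def2-SVP in the gas phase.

From where is the barrier counted? This step starts from one molecule, so there are no separated partners and no complex to choose between. The path has a starting point of its own, though, and the count from there gives a 20.9 kcal/mol barrier above the minimum at the reactant end of the path, in electronic energy at ωB97M-V/def2-TZVP//B3LYP-D3(BJ)/def2-SVP in the gas phase.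

Where does the step lead? It ends in the azine `C=C(/C=N\N=C\C)C[Si](C)(C)C`. The step has a reaction energy that comes to -29.2 kcal/mol between the minima at the two ends of the path, in electronic energy at ωB97M-V/def2-TZVP//B3LYP-D3(BJ)/def2-SVP in the gas phase. The same step shows a reaction energy that comes to -23.0 kcal/mol between the minima at the two ends of the path, in electronic energy at B3LYP-D3(BJ)/def2-SVP in the gas phase.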